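How high is the barrier for `N[CH:6]=[CH2:1].C=[C:9](C)[CH:5](C)[NH2:2]>>[H]/[N:2]=[CH:5]\C.C=[C:9](C)[CH:6](N)[CH3:1]`, and what does its transition state look like?

Let us take that slowly, beginning where the forecaster began. The forecaster thought of a concerted six-centre group transfer on seeing these structures. To follow that thought, we need names for the two molecules. Partner A is `C=C(C)C(C)N`, which bears N2, C5, H2 and C9, and partner B is `[CH2:1]=[CH:6]N`, which bears C1 and C6.

Now read the drawings with me. In partner A, C9 carries a methyl group and a methylene end, and C5 carries a methyl group and the nitrogen N2. In partner B, C6 carries the amino group and C1 is the methylene end. Two bonds form, C1-H2 and C6-C9, and two break, H2-N2 and C9-C5. H2 leaves N2 and lands on C1. C9 moves from C5 to C6, with its methyl group and methylene end. C5 stays with N2, and C5-N2 rises to a double bond, while C6-C1 drops to a single bond.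

The forecaster pictured a cycle of six atoms with no intermediate on the way. It expected the amino group on C6 to help that carbon attack C9, mistaking C6 for the nucleophilic carbon, which in this enamine is C1. It expected the methyl groups on C9 and C5 to weaken the C9-C5 bond. The forecaster reasoned that H2-N2 would have to break in the same transition state. The forecaster concluded that breaking the strong C9-C5 single bond would dominate the cost of the step.

Next came the geometry. The forecaster expected C6-C9 and C9-C5 to be stretched to roughly similar lengths. It reasoned that C6-C9 would be slightly the longer of the two, because the attack would lag the cleavage a little. The forecaster thought the step would be roughly thermoneutral or modestly downhill, because an imine double bond would replace an alkene double bond. It concluded that the transition state would be central.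

Now let us turn to the calculation, one question at a time. The path runs in one stage.

Start with the carbon framework. The optimised structure has C6-C9 at 2.05 Å at the transition state, against C6-C9 at 1.53 Å at the product end of the path. The blind forecast of 2.20 Å for C6-C9 at the transition state came out 0.15 Å too long, which counts as a hit. Beside it stands the bond that breaks, with C9-C5 at 1.53 Å at the reactant end of the path and C9-C5 at 1.79 Å at the transition state. The forecast of 2.12 Å for C9-C5 came out 0.33 Å too long.

Then look at the moving hydrogen. The path begins with H2-N2 at 1.02 Å at the reactant end of the path. The transition state shows H2-N2 at 1.55 Å at the transition state and C1-H2 at 1.20 Å. The finished bond stands as C1-H2 at 1.10 Å at the product end of the path.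

Lengths alone are hard to compare across different bonds, so we add a second measure. We need one convention for it: bond orders are Wiberg bond orders in the IAO basis and charges are IAO charges, at B3LYP-D3(BJ)/def2-SVP. The bond order of C1-H2 at the transition state, 0.67, is larger than that of C6-C9, 0.46, and the bond order of H2-N2 at the transition state, 0.25, is smaller than that of C9-C5, 0.66. The remaining two bonds carry C5-N2 with a bond order of 1.32 at the transition state and C6-C1 with a bond order of 1.16.

Put those on a common scale. C1-H2 has made 71% of its change in bond order, and C6-C9 has made 47% of its change in bond order. H2-N2 has made 73% of its change in bond order, and C9-C5 has made 32% of its change in bond order. On this scale C6-C9 is ahead of C9-C5, so the guess that the attack would lag the cleavage does not hold. On average the four forming and breaking bonds stand at 56% of their change in bond order, with a synchronicity of 0.81 at the transition state. The blind forecast that the transition state would be central holds: this is a central transition state.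

Charge moves between the molecules as well: partner B has given up 0.09 e of charge at the transition state, and partner A has taken up 0.09 e of charge at the transition state. On the orbital side, the gap from the HOMO of partner A to the LUMO of partner B at B3LYP-D3(BJ)/def2-SVP, 7.5 eV, is larger than the gap from the HOMO of partner B to the LUMO of partner A at B3LYP-D3(BJ)/def2-SVP, 5.9 eV.

That leaves the cost, which was your first question. What follows is electronic energy at ωB97M-V/def2-TZVP on geometries from B3LYP-D3(BJ)/def2-SVP in the gas phase wherever nothing else is named, with each barrier counted from the complex of the two partners. For the two ends of the path, the calculation gives a -1.0 kcal/mol reaction energy in electronic energy between the minima at the two ends of the path at ωB97M-V/def2-TZVP//B3LYP-D3(BJ)/def2-SVP in the gas phase. Take the two partners at the transition state. The electronic distortion energy of partner B at B3LYP-D3(BJ)/def2-SVP in the gas phase, 30.2 kcal/mol, is smaller than that of partner A, 90.3 kcal/mol. Next comes an electronic interaction energy of -57.2 kcal/mol between the two distorted partners at the transition state at B3LYP-D3(BJ)/def2-SVP in the gas phase. Now the height of the step itself: with the saddle point and the minima on both sides kept as optimised at B3LYP-D3(BJ)/def2-SVP, the barrier in electronic energy above the complex of the two partners in the gas phase comes to 70.4 kcal/mol at B3LYP-D3(BJ)/def2-SVP, 80.2 kcal/mol at M06-2X/def2-TZVP and 82.1 kcal/mol at ωB97M-V/def2-TZVP. The blind forecast of 40.0 kcal/mol for the barrier in electronic energy above the complex of the two partners at ωB97M-V/def2-TZVP//B3LYP-D3(BJ)/def2-SVP in the gas phase came out 42.1 kcal/mol too low.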